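`C=C[N:9]=[N+:4]=[N-:8].c1coc(C[C:1]#[CH:6])n1>>C=C[n:9]1[n:4][n:8][cH:6][c:1]1Cc1ncco1`

`C=C[N:9]=[N+:4]=[N-:8].COC(=O)CC[C:1]#[CH:6]>>C=C[n:9]1[n:4][n:8][cH:6][c:1]1CCC(=O)OC`

The pair shown is made of two reactions of a single class: from left to right as drawn, a 1,3-dipolar cycloaddition of an azide to an alkyne each time.

Same in both: the left-hand side has the azide, with a vinyl group on N9 and the chain N9, N4, N8, plus a terminal alkyne, C1 triple-bonded to C6, with the hydrogen on C6. The right-hand side is one molecule each time, and it holds a five-membered triazole ring of three nitrogens and two carbons. The ring runs N9, N4, N8, C6, C1. Two bonds form, N9-C1 and N8-C6. Nothing breaks as drawn. C1-C6, a triple bond on the left, is a ring bond on the right.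

Now the changed group. In the oxazol-2-yl member, C1 carries a methylene whose other bond goes to an oxazole ring, at the ring carbon between oxygen and nitrogen. In the (methoxycarbonyl)methyl member, that methylene carries a second methylene, which ends in the methyl ester. The changed group sits one atom away from C1, on the methylene next to it. On the right-hand side it has that same place, with C1 as the ring carbon bonded to N9, which bears the vinyl group.

Neither the kind of energy nor the level changes: each number is an electronic reaction energy at B3LYP-D3(BJ)/def2-SVP; two reaction energies within 1.0 kcal/mol of each other are too close to call; otherwise the more negative one is named as the lower; structures are not part of the comparison: reactants and products are the gas-phase ones in both media; either member's reaction energy is a difference between the separate, relaxed molecules of the two sides: right-hand side less left-hand side.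

The oxazol-2-yl member's reaction energy in the gas phase amounts to -74.2 kcal/mol, the (methoxycarbonyl)methyl member's to -72.8 kcal/mol; the oxazol-2-yl member's reaction energy is the lower of the two, by 1.4 kcal/mol.

The reaction energies in a conductor-like polarizable continuum model of toluene are -74.6 kcal/mol (the oxazol-2-yl member) and -73.4 kcal/mol (the (methoxycarbonyl)methyl member); the difference comes to 1.2 kcal/mol, and the lower value belongs to the oxazol-2-yl member.

The difference, the (methoxycarbonyl)methyl member's reaction energy less the oxazol-2-yl member's, is what a formal exchange would cost or give: the (methoxycarbonyl)methyl member's reaction forwards together with the oxazol-2-yl member's backwards.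

The shifts from the gas phase to the conductor-like model of toluene are -0.4 kcal/mol (the oxazol-2-yl member) and -0.6 kcal/mol (the (methoxycarbonyl)methyl member); with its sign, the difference is +1.4 kcal/mol before and +1.2 kcal/mol after the change, 0.2 kcal/mol apart.

Within the class (420 counted pairs from 327 reactions), the median shift of a reaction energy is 0.6 kcal/mol in size, the median change of a difference 0.2 kcal/mol; eight in ten differences change by 0.6 kcal/mol or less; a lower member is named in the gas phase in 264 pairs; in the conductor-like model of toluene that member stays lower in 237, gives way in none, and the call is too close in 27; this pair was itself counted.

For one more pair from the class, the difference in the gas phase serves as the estimate in the conductor-like model of toluene, to within 0.6 kcal/mol eight times out of ten; the ranking is kept in 237 of 264 ranked pairs; the 0.2 kcal/mol of a difference compares with 0.6 kcal/mol for a reaction energy on its own: at least double; the accuracy of the continuum model is not what these counts test.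

This pair: a change of 0.2 kcal/mol in the difference, within the 0.6 kcal/mol that covers eight pairs in ten; the ranking is the same both times: the oxazol-2-yl member lies lower in the gas phase and in the conductor-like model of toluene.

How often such an estimate holds was counted on some computed cases of the class; for further cases it may hold less often.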